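I start with what is drawn. The dipole is `CC(C)[C:1]#[N+:9][O-:7]`: C1 carries an isopropyl group, then comes N9 with a formal positive charge, then O7 with a formal negative charge. The alkene is `[CH2:6]=[CH:3]COC`: C3 carries the methoxymethyl group, and C6 is a plain methylene end. The product is `COC[C@H:3]1[CH2:6][O:7][N:9]=[C:1]1C(C)C`. I check the connections. C1-C3 forms. O7-C6 forms. In the drawing C1-N9 drops to a double bond and C3-C6 drops to a single bond. The reacting atoms close a ring of five atoms at the transition state. I commit to one step and ask how high it is.

What would one expect with no number at hand? The forecaster reasoned that the alkene has no real electronic push, since the methoxymethyl group does not conjugate with the double bond. It thought the isopropyl group should add some hindrance at C1 and no significant electronic effect. The barrier was expected to sit where barriers of this kind of dipole with simple alkenes usually sit. For the reaction energy, the forecaster argued that two pi bonds are traded for two sigma bonds, that a ring closes, and that the dipole gives up its dipolar character. It expected a strongly negative value.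

Now I need a convention: what follows is electronic energy at ωB97M-V/def2-TZVP on geometries from B3LYP-D3(BJ)/def2-SVP in the gas phase wherever nothing else is named, with each barrier counted from the separated molecules. With that fixed, the saddle point stands as a 12.6 kcal/mol barrier in electronic energy above the separated molecules at ωB97M-V/def2-TZVP//B3LYP-D3(BJ)/def2-SVP in the gas phase. On the height of the step: the blind forecast of 14.0 kcal/mol for the barrier in electronic energy above the separated molecules at ωB97M-V/def2-TZVP//B3LYP-D3(BJ)/def2-SVP in the gas phase was 1.4 kcal/mol too high, which counts as a hit. Across the step I find a -49.1 kcal/mol reaction energy in electronic energy between the separate, relaxed molecules of the two sides at ωB97M-V/def2-TZVP//B3LYP-D3(BJ)/def2-SVP in the gas phase. The blind forecast of -45.0 kcal/mol for the reaction energy in electronic energy between the separate, relaxed molecules of the two sides at ωB97M-V/def2-TZVP//B3LYP-D3(BJ)/def2-SVP in the gas phase was 4.1 kcal/mol too high.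

Next question: from where do I count? The two partners form a complex, and from it the same saddle point is a 19.6 kcal/mol barrier in electronic energy above the complex of the two partners at ωB97M-V/def2-TZVP//B3LYP-D3(BJ)/def2-SVP in the gas phase. At the level of the geometry itself, counted from the complex of the two partners the barrier in electronic energy at B3LYP-D3(BJ)/def2-SVP in the gas phase is 9.3 kcal/mol higher than counted from the separated molecules. Keep basis-set superposition in mind: with a double-zeta basis, partners that sit close use each other's basis functions, so the complex and the saddle point both come out a few kcal/mol too low relative to the separated molecules.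

Then I keep the geometries and change the level: on the geometries optimised at B3LYP-D3(BJ)/def2-SVP, the saddle point's and those of the minima on both sides, the barrier in electronic energy above the separated molecules in the gas phase comes to 7.4 kcal/mol at B3LYP-D3(BJ)/def2-SVP, 5.8 kcal/mol at B3LYP-D3(BJ)/6-31G(d), 10.9 kcal/mol at PBE0-D3(BJ)/def2-TZVP, 14.8 kcal/mol at ωB97X-D/def2-TZVP and 12.6 kcal/mol at ωB97M-V/def2-TZVP. Against the geometry's own level I note the two outer shifts. Set against B3LYP-D3(BJ)/def2-SVP, B3LYP-D3(BJ)/6-31G(d)//B3LYP-D3(BJ)/def2-SVP lowers the barrier, counted from the separated molecules, by 1.6 kcal/mol, both in electronic energy in the gas phase. Set against B3LYP-D3(BJ)/def2-SVP, ωB97X-D/def2-TZVP//B3LYP-D3(BJ)/def2-SVP raises the barrier, counted from the separated molecules, by 7.4 kcal/mol, both in electronic energy in the gas phase.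

The medium comes at the end. For acetonitrile, going from the gas phase to the SMD (solvation model based on density) continuum model of acetonitrile at B3LYP-D3(BJ)/def2-SVP, in electronic energy, raises the barrier, counted from the separated molecules, by 3.0 kcal/mol. For toluene, going from the gas phase to the SMD (solvation model based on density) continuum model of toluene at B3LYP-D3(BJ)/def2-SVP, in electronic energy, raises the barrier, counted from the separated molecules, by 2.1 kcal/mol.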